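In `C[O:3][C@@:6]1(C[N+](=O)[O-])[N:4]=[N:9]1>>C[O:3][C:6]C[N+](=O)[O-].[N:4]#[N:9]`, the bonds that have to be broken are C6-N4 and C6-N9, and N4-N9, a double bond as drawn, has to end as the triple bond of dinitrogen. The step drawn here, read from left to right, is a loss of dinitrogen from a diazirine to a carbene.

The reactant `C[O:3][C:6]1(C[N+](=O)[O-])[N:4]=[N:9]1` is a neutral molecule built on a three-membered ring of C6, N4 and N9. C6 is the one carbon of that ring, and N4 and N9 are bonded to each other and to C6, with nothing else attached to either nitrogen. Beyond the ring, C6 carries two groups: a methoxy group through O3 and a nitromethyl group through its methylene carbon. C6 bears no hydrogen, and its four bonds go to O3, N4, N9 and that methylene carbon. The methyl group of the methoxy substituent is bonded to O3. The nitro group is bonded to the methylene carbon; its nitrogen has a formal positive charge and one of its oxygens a formal negative charge, and the molecule has no other formal charges. O3-C6 is drawn as a single bond on both sides of the arrow, and the bond from C6 to the methylene carbon stays in place. The step gives two products: dinitrogen `[N:4]#[N:9]`, made of N4 and N9 alone, and the carbene `C[O:3][C:6]C[N+](=O)[O-]`, an open chain in which C6 now bears two bonds, one to O3 and one to the methylene carbon.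

Electronic energies in the gas phase, barriers from the reactant at its lowest located minimum; both levels on geometries from B3LYP-D3(BJ)/def2-SVP. The barrier of this step: 30.5 kcal/mol at M06-2X/def2-TZVP; 28.8 kcal/mol at ωB97M-V/def2-TZVP; the move, -1.7 kcal/mol. In its class, 53 steps computed alike, the same change comes to -2.1 kcal/mol in the median and to between -2.4 kcal/mol and -1.8 kcal/mol in eight of ten: this step lies over the upper end of that span. What to allow for on a next step of this class computed alike: 0.3 kcal/mol around the barrier at M06-2X/def2-TZVP with the class's median added, as in eight of ten or more of these steps. For this step the sum is 28.4 kcal/mol and the barrier at ωB97M-V/def2-TZVP 28.8 kcal/mol: 0.4 kcal/mol apart, outside the allowance; taken as it is, the barrier at M06-2X/def2-TZVP misses that at ωB97M-V/def2-TZVP by 1.7 kcal/mol; this step is itself among the 53 steps counted.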